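For the bonds to be made and broken, start from the atom labels in `CO[c:6]1[cH:2][cH:4]oc(=O)[cH:1]1.CS[C:7]#[C:8]C>>CO[C:6]1=[CH:2][C@H:4]2OC(=O)[C@@H:1]1[C:7](SC)=[C:8]2C`. The step drawn here, read from left to right, is a Diels-Alder reaction of a 2-pyrone with an alkyne.

The molecule on the left, `CO[c:6]1[cH:2][cH:4]oc(=O)[cH:1]1`, is a six-membered ring of five carbons and one oxygen: a cyclic ester whose carbonyl carbon carries no label. Going round from the ring oxygen, the ring runs through C4, C2, C6 and C1 and back to the carbonyl carbon. C4, C2 and C1 each bear one hydrogen, and C6 bears a methoxy group. Drawn with localised bonds, the ring has one double bond between C1 and C6 and another between C2 and C4. The partner, `C[C:8]#[C:7]SC`, is an alkyne with C7 and C8 joined by the triple bond; C7 bears a methylthio group through its sulfur, and C8 bears a methyl group.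

Two bonds form, C1-C7 and C4-C8. C1 and C4 are the two ends of the carbon stretch C1, C6, C2, C4; C1 stands next to the carbonyl carbon and C4 next to the ring oxygen. The sulfur-bearing alkyne carbon goes to C1 and the methyl-bearing one to C4. C1-C6 drops to a single bond, C2-C4 drops to a single bond, C6-C2 rises to a double bond, and the C7-C8 triple bond drops to a double bond.

The product, `CO[C:6]1=[CH:2][C@H:4]2OC(=O)[C@@H:1]1[C:7](SC)=[C:8]2C`, has a new six-membered carbon ring made of C1, C6, C2, C4, C8 and C7, with two double bonds in it. The ester link now bridges that ring from C1 to C4, and each of these two atoms is a stereocentre bearing one hydrogen.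

Gas phase, electronic energies, barriers from the separated molecules; the geometries come from B3LYP-D3(BJ)/def2-SVP. 29.1 kcal/mol at M06-2X/def2-TZVP, 28.0 kcal/mol at ωB97M-V/def2-TZVP: this step's barrier moves by -1.1 kcal/mol between the two. Among the 163 steps of its class computed alike the median move is -0.5 kcal/mol; between -1.0 kcal/mol and -0.1 kcal/mol lie eight of ten: this step lies under the lower end of that span. A small median move, -0.5 kcal/mol: what counts on a next step of this class computed alike is the allowance, 0.5 kcal/mol around the barrier at M06-2X/def2-TZVP with the median added: it held in eight of ten or more of these steps. On this step itself 29.1 kcal/mol with the median added gives 28.6 kcal/mol, 0.6 kcal/mol from the 28.0 kcal/mol at ωB97M-V/def2-TZVP: outside that allowance; without the median added the miss is 1.1 kcal/mol; this step is one of the 163 steps counted.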